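`O=[C:9]1[CH2:8][C@@:7](c2cccnc2)(C(F)(F)F)[O:4]1`

Which groups sit on the reacting atoms? C7 carries a trifluoromethyl group and a pyridine ring, and it is bonded to O4 and C8. C8 is a methylene group bonded to C9, and C9 is a carbonyl carbon bonded to O4. The reactant holds a four-membered ring.

What does the step do to these atoms? The reaction as drawn is `O=[C:9]1[CH2:8][C@@:7](c2cccnc2)(C(F)(F)F)[O:4]1>>O=[C:9]=[CH2:8].FC(F)(F)[C:7](c1cccnc1)=[O:4]`. As drawn, from left to right, this step is a [2+2] cycloreversion of a beta-lactone to a ketene and a carbonyl compound. C8-C7 and O4-C9 break. C8-C9 rises to a double bond, and C7-O4 rises to a double bond.

How hard should that be? The forecaster reasoned that the two ring bonds must break nearly together. It reasoned that the transition state would carry partial diradical or zwitterionic character. The forecaster thought that the trifluoromethyl group would disfavour positive charge at C7 if the carbon-oxygen bond broke first, but it mistook the site of the charge: that bond is O4-C9, and breaking it first would put any positive charge at C9. It concluded from that mistaken premise that the trifluoromethyl group would push the barrier up.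

And what of the products? The forecaster judged that making the ketene would be costly. It expected the cumulene and the lost ester arrangement to outweigh what opening the ring would release. It thought that the trifluoromethyl group would destabilise the product ketone. It concluded that the step should be clearly endothermic.

How high is the barrier, then? The level is ωB97M-V/def2-TZVP//B3LYP-D3(BJ)/def2-SVP in the gas phase and the energies are given in electronic energy, unless something else is named; a barrier is counted from the reactant at its lowest located minimum. The climb to the saddle point is a barrier in electronic energy above the reactant at its lowest located minimum at ωB97M-V/def2-TZVP//B3LYP-D3(BJ)/def2-SVP in the gas phase that comes to 58.5 kcal/mol. The blind forecast of 43.0 kcal/mol for the barrier in electronic energy above the reactant at its lowest located minimum at ωB97M-V/def2-TZVP//B3LYP-D3(BJ)/def2-SVP in the gas phase came out 15.5 kcal/mol too low.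

What does vibration do to that figure? Zero-point energy is the vibrational energy that a molecule keeps even in its lowest state. Counting it, the step has a barrier in electronic energy with zero-point energy above the reactant at its lowest located minimum at ωB97M-V/def2-TZVP//B3LYP-D3(BJ)/def2-SVP in the gas phase that comes to 55.7 kcal/mol.

Enthalpy comes next, and here the calculation has a barrier in enthalpy above the reactant at its lowest located minimum at ωB97M-V/def2-TZVP//B3LYP-D3(BJ)/def2-SVP in the gas phase that comes to 56.1 kcal/mol.

Free energy is the following kind, and the step shows a barrier in free energy (harmonic, 1 atm) above the reactant at its lowest located minimum at ωB97M-V/def2-TZVP//B3LYP-D3(BJ)/def2-SVP in the gas phase that comes to 55.2 kcal/mol. The treatment of the low modes is a choice within it, and that choice yields a barrier in free energy (low modes after Grimme, 1 atm) above the reactant at its lowest located minimum at ωB97M-V/def2-TZVP//B3LYP-D3(BJ)/def2-SVP in the gas phase that comes to 55.1 kcal/mol.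

The standard state remains. With the harmonic treatment the step shows a barrier in free energy (harmonic, 1 M) above the reactant at its lowest located minimum at ωB97M-V/def2-TZVP//B3LYP-D3(BJ)/def2-SVP in the gas phase that comes to 55.2 kcal/mol. With the low modes treated the other way, the saddle point stands at a barrier in free energy (low modes after Grimme, 1 M) above the reactant at its lowest located minimum at ωB97M-V/def2-TZVP//B3LYP-D3(BJ)/def2-SVP in the gas phase that comes to 55.1 kcal/mol.

Where does the count begin? The path itself offers a second starting point, which yields a barrier in electronic energy above the minimum at the reactant end of the path at ωB97M-V/def2-TZVP//B3LYP-D3(BJ)/def2-SVP in the gas phase that comes to 57.9 kcal/mol.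

Where does the step lead? The path has a reaction energy of 25.2 kcal/mol in electronic energy between the minima at the two ends of the path at B3LYP-D3(BJ)/def2-SVP in the gas phase. The step shows a reaction energy of 28.3 kcal/mol in electronic energy between the minima at the two ends of the path at ωB97M-V/def2-TZVP//B3LYP-D3(BJ)/def2-SVP in the gas phase. The calculation finds a reaction energy of 32.3 kcal/mol in electronic energy between the separate, relaxed molecules of the two sides at ωB97M-V/def2-TZVP//B3LYP-D3(BJ)/def2-SVP in the gas phase. The blind forecast of 15.0 kcal/mol for the reaction energy in electronic energy between the separate, relaxed molecules of the two sides at ωB97M-V/def2-TZVP//B3LYP-D3(BJ)/def2-SVP in the gas phase came out 17.3 kcal/mol too low.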